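The question is which bonds change in `[CH3:1][OH:4].Clc1cccc([N:6]=[CH2:7])c1>>[CH2:1]=[O:4].Clc1cccc([NH:6][CH3:7])c1`, how high the barrier stands and what the transition state looks like.

The forecaster thought at once that C1 would part with H1 only reluctantly as a hydride because the carbonyl carbon left behind would have no alkyl group to stabilize it. It reasoned that C7 would be only a moderate acceptor of that hydride. The forecaster argued that conjugation into the ring and the meta chlorine would make N6 less basic and would weaken its uptake of H4 as a proton. It assumed that neither transfer would have any ionic help. The barrier should then carry all these handicaps at once. The forecaster reasoned that the two sides of the reaction would lie close in energy, so the transition state should be central. It judged the move of H1 to be the harder and more extended part, with H1 roughly midway between C1 and C7. The move of H4 should run slightly ahead, with H4 already leaning toward N6.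

The step drawn here, read from left to right, is an uncatalysed transfer of two hydrogens from an alcohol to an imine. Partner A is `[CH3:1][OH:4]`, which bears C1, O4, H4 and H1, and partner B is `[CH2:7]=[N:6]c1cccc(Cl)c1`, which bears N6 and C7. As drawn, H1 leaves C1 for C7 and H4 leaves O4 for N6, so H1-C7 and H4-N6 form while H1-C1 and O4-H4 break. C1-O4 rises to a double bond and C7-N6 drops to a single bond. No bond of the chlorinated ring stands among those that form or break.

Which pair of frontier orbitals stands closer? The gap from the HOMO of partner B to the LUMO of partner A at B3LYP-D3(BJ)/def2-SVP, 8.0 eV, is larger than the gap from the HOMO of partner A to the LUMO of partner B at B3LYP-D3(BJ)/def2-SVP, 5.8 eV.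

The saddle point has a single imaginary frequency of 1218i cm-1. Of the stretching of the four forming and breaking bonds in the imaginary mode, O4-H4 makes up 34%. Of the stretching of the four forming and breaking bonds in the imaginary mode, H1-C7 makes up 25%.

The geometry comes next, starting with the carbon that gives up H1. The optimised structures have H1-C1 measuring 1.11 Å at the reactant end of the path and H1-C1 measuring 1.28 Å at the transition state. For that bond, the forecast of 1.35 Å for H1-C1 is 0.07 Å longer than the calculated value and counts as a hit. The oxygen side has O4-H4 measuring 0.98 Å at the reactant end of the path and O4-H4 measuring 1.33 Å at the transition state. The forecast of 1.20 Å for O4-H4 is 0.13 Å shorter than the calculated value. The new bond at carbon has H1-C7 measuring 1.51 Å, set against H1-C7 measuring 1.10 Å at the product end of the path. The new bond at nitrogen has H4-N6 measuring 1.16 Å at the transition state, set against H4-N6 measuring 1.02 Å at the product end of the path.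

How far has each bond come? Bond orders are Wiberg bond orders in the IAO basis and charges are IAO charges, at B3LYP-D3(BJ)/def2-SVP. The bond order of H1-C1 at the transition state, 0.59, is larger than that of O4-H4, 0.32, and the bond order of H4-N6 at the transition state, 0.57, is larger than that of H1-C7, 0.35. The two bonds between heavy atoms carry a bond order of 1.30 for C1-O4 at the transition state and a bond order of 1.41 for C7-N6. H1-C1 stands at 38% of its change in bond order, and H1-C7 stands at 37% of its change in bond order. O4-H4 stands at 62% of its change in bond order, and H4-N6 stands at 62% of its change in bond order. On average the four forming and breaking bonds stand at 50% of their change in bond order, with a synchronicity of 0.84 at the transition state. On the position of the saddle point, the blind forecast that the transition state would be central holds: the transition state is central. Along the path the bonds change in one stage.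

The charges follow, each atom with its value in the reactants beside its value at the saddle point. For C1 the pair is a charge of -0.16 e on C1 at the reactant end of the path and a charge of -0.05 e on C1 at the transition state. For C7 the pair is a charge of -0.09 e on C7 at the reactant end of the path and a charge of -0.13 e on C7 at the transition state. For N6 the pair is a charge of -0.22 e on N6 at the reactant end of the path and a charge of -0.26 e on N6 at the transition state.

Now the energy. What follows is electronic energy at ωB97M-V/def2-TZVP on geometries from B3LYP-D3(BJ)/def2-SVP in the gas phase wherever nothing else is named, with each barrier counted from the separated molecules. The price of bending each molecule into its shape at the saddle point is the first item: the electronic distortion energy of partner A at B3LYP-D3(BJ)/def2-SVP in the gas phase, 56.4 kcal/mol, is larger than that of partner B, 7.6 kcal/mol. Set against that cost stands an electronic interaction energy of -46.8 kcal/mol between the two distorted partners at the transition state at B3LYP-D3(BJ)/def2-SVP in the gas phase. Between the two sides of the reaction lies a -6.9 kcal/mol reaction energy in electronic energy between the separate, relaxed molecules of the two sides at ωB97M-V/def2-TZVP//B3LYP-D3(BJ)/def2-SVP in the gas phase. At this level the reaction runs further downhill than the forecaster's guess of two sides close in energy. For the barrier the calculation offers first a 17.1 kcal/mol barrier in electronic energy above the separated molecules at B3LYP-D3(BJ)/def2-SVP in the gas phase. The second figure is a 28.8 kcal/mol barrier in electronic energy above the separated molecules at ωB97M-V/def2-TZVP//B3LYP-D3(BJ)/def2-SVP in the gas phase. The blind forecast of 40.0 kcal/mol for the barrier in electronic energy above the separated molecules at ωB97M-V/def2-TZVP//B3LYP-D3(BJ)/def2-SVP in the gas phase lies 11.2 kcal/mol over the calculated value.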